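The bonds to be made and broken are read from the two sides of the reaction: `COC(=O)[c:6]1[n:11][n:10][cH:4][n:7][n:8]1.COB(OC)[C:9]#[CH:5]>>COB(OC)[C:9]1=[CH:5][C@@H:4]2[N:10]=[N:11][C@@:6]1(C(=O)OC)[N:8]=[N:7]2`. As drawn, from left to right, this step is a Diels-Alder reaction of an azine with an alkyne. Two new bonds form, C6-C9 and C4-C5, and each joins a ring carbon of the azine to a carbon of the alkyne. No connection between atoms is lost anywhere in the drawing, and every other change lies in the order of a bond that is present on both sides. The azine is a six-membered ring of four nitrogen atoms and two carbon atoms, in the sequence C6, N11, N10, C4, N7, N8, so C6 and C4 stand across the ring from each other. A methyl ester group sits on C6 and a hydrogen on C4. The alkyne carries a dimethoxyboryl group on C9 and a hydrogen on C5, so the ester-bearing carbon becomes bonded to the boron-bearing carbon. The product is a single bicyclic molecule with C4 and C6 as bridgeheads, spanned by three bridges of two atoms each: N10 and N11, N7 and N8, C5 and C9. C4 and C6, each with three neighbours on the reactant side, have four on the product side. C9-C5 is a triple bond in the alkyne and a double bond in the product. C6-N8, C6-N11, N7-C4 and N10-C4 each drops to a single bond. N8-N7 and N11-N10 each rises to a double bond. The level is B3LYP-D3(BJ)/def2-SVP in the gas phase, for geometries and harmonic frequencies too; throughout this class two molecules become one; the two reaction energies told here are taken between the separate, relaxed molecules of the two sides, as the product side's energy less the reactant side's; 298.15 K, every species an ideal gas at 1 atm; the entropy term means minus the temperature times the entropy of the product side less that of the reactant side, so lost entropy shows as a plus. The electronic reaction energy of this step, -42.2 kcal/mol, becomes -24.1 kcal/mol in free energy: the correction amounts to +18.1 kcal/mol. By itself the entropy term is +16.1 kcal/mol: of two molecules' translation and rotation only one molecule's is left in the product; the remaining +2.0 kcal/mol of the correction comes from zero-point energy and thermal enthalpy. Over 30,148 computed steps of every class in which two molecules become one (up to 28 non-hydrogen atoms), +18.1 kcal/mol is the median correction, and from +16.0 kcal/mol to +19.8 kcal/mol lie four in five; so the rule by the count of molecules reads, for a step of no known class: its electronic reaction energy plus 18.1 kcal/mol, with 2.1 kcal/mol as the margin. That margin comes from the classes counted, most of them cycloadditions, and does not hold for every class: many steps that join two molecules add only about 15 kcal/mol. Narrowed to this class (182 counted steps) the median correction is +17.7 kcal/mol and four in five fall between +15.7 kcal/mol and +19.3 kcal/mol; the step told here stands inside that range. To estimate the reaction energy in free energy of a further step of this class, add 17.7 kcal/mol to its electronic reaction energy and allow a margin of 2.0 kcal/mol (how far that range reaches from its median: at least four in five of the counted steps stay within that margin); neither margin says how accurate a reaction energy is at this level: each measures the spread of the correction. For this step the estimate by the count of molecules, -24.1 kcal/mol, meets the computed value to the tenth. With the class known, -42.2 kcal/mol plus 17.7 kcal/mol comes to -24.5 kcal/mol, which leaves 0.4 kcal/mol to the computed -24.1 kcal/mol, inside the class's margin of 2.0 kcal/mol; on this step the rule by the count of molecules is the closer of the two.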